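How high is the barrier for this step, and what does its transition state look like: `C[C:1]#[N+:8][CH2-:2].CCC(=O)[C:5](C)=[CH2:4]>>CCC(=O)[C@@:5]1(C)[CH2:2][N:8]=[C:1](C)[CH2:4]1`?

Let us begin where a forecaster began, with nothing but the structures. The forecaster reasoned from the drawing that the largest lobe of a high-lying filled orbital should sit on C1. The step drawn here, read from left to right, is a 1,3-dipolar cycloaddition of a nitrile ylide to an alkene. Partner A is `[CH2-:2][N+:8]#[C:1]C`, which bears C1, C2 and N8, and partner B is `[CH2:4]=[C:5](C)C(=O)CC`, which bears C4 and C5.

Before going further, read the drawing with me. In partner A, C1 carries a methyl group, C2 is a bare methylene, and N8 stands between them. In partner B, C4 is the terminal methylene of the alkene, while C5 bears a methyl group and the propanoyl group. Two new bonds form, C1-C4 and C2-C5, the triple bond C1-N8 drops to a double bond, and the double bond C4-C5 drops to a single bond. The product is drawn with a five-membered ring.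

Now back to the forecaster. It reasoned that the lobe on C1 would seek C4, and that C1-C4 would be appreciably formed at the saddle point. The forecaster judged C5 to be the less electrophilic carbon, and it expected C2-C5 to stay long at that point. The forecaster concluded that the transition state would be early. Only small changes at C5 and in the bond pattern of partner A should be needed to reach it. The forecaster reasoned that partner A would be highly reactive and that partner B would be activated. It guessed one firm figure for the barrier from there.

Hold those thoughts, and let us take the calculation one item at a time. The path runs in one stage, and its saddle point, with the propanoyl carbonyl group s-trans to the double bond C4-C5, has a single imaginary frequency of 230i cm-1.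

Start with the distances. The optimised structure has C1-C4 measuring 2.36 Å at the transition state. The forecast of 2.20 Å for C1-C4 proved 0.16 Å too short. Turning to the bond at C5, the same structure has C2-C5 measuring 2.70 Å. The forecast of 2.85 Å for C2-C5 proved 0.15 Å too long, which counts as a hit. In the product the ring closes with C1-C4 measuring 1.52 Å at the product end of the path and C2-C5 measuring 1.57 Å.

Distances alone leave open how far the bonding has come, so we need a second measure. Here the bond orders are of Wiberg's kind, in the IAO basis and the charges are IAO charges, at B3LYP-D3(BJ)/def2-SVP. The saddle point carries a bond order of 0.25 for C1-C4 at the transition state and a bond order of 0.14 for C2-C5, and the bonds of the old framework stand at a bond order of 1.62 for C4-C5 and a bond order of 1.49 for C2-N8. The two forming bonds have made 20% of their change in bond order on average. The blind forecast that the transition state would be early holds: the transition state is early.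

What about the electrons? The gap from the HOMO of partner A to the LUMO of partner B at B3LYP-D3(BJ)/def2-SVP, 3.8 eV, is smaller than the gap from the HOMO of partner B to the LUMO of partner A at B3LYP-D3(BJ)/def2-SVP, 6.7 eV. In the computed structure, partner A has given up 0.19 e of charge at the transition state, and partner B has taken up 0.19 e of charge at the transition state.

That brings us to the energies, and one convention covers them: unless the sentence names something else, read every energy as free energy (low modes after Grimme, 1 atm) at ωB97M-V/def2-TZVP on geometries from B3LYP-D3(BJ)/def2-SVP in the gas phase and every barrier as measured from the complex of the two partners. Reaching the saddle point means bending both molecules, and the electronic distortion energy of partner A at B3LYP-D3(BJ)/def2-SVP in the gas phase, 7.4 kcal/mol, is larger than that of partner B, 3.6 kcal/mol. Against that cost stands an electronic interaction energy of -13.5 kcal/mol between the two distorted partners at the transition state at B3LYP-D3(BJ)/def2-SVP in the gas phase. Over the whole step, the calculation has a reaction energy of -62.5 kcal/mol in free energy (low modes after Grimme, 1 atm) between the minima at the two ends of the path at ωB97M-V/def2-TZVP//B3LYP-D3(BJ)/def2-SVP in the gas phase.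

Finally, your first question, the height of the barrier. Keeping the structures of the saddle point and of the minima on both sides as B3LYP-D3(BJ)/def2-SVP gave them, the barrier in free energy (low modes after Grimme, 1 atm) above the complex of the two partners in the gas phase is 5.7 kcal/mol at B3LYP-D3(BJ)/def2-SVP, 4.9 kcal/mol at PBE0-D3(BJ)/def2-TZVP, 8.1 kcal/mol at ωB97X-D/6-311+G(d,p), 8.7 kcal/mol at ωB97X-D/def2-TZVP and 8.3 kcal/mol at ωB97M-V/def2-TZVP. The blind forecast of 12.0 kcal/mol for the barrier in free energy (low modes after Grimme, 1 atm) above the complex of the two partners at ωB97M-V/def2-TZVP//B3LYP-D3(BJ)/def2-SVP in the gas phase proved 3.7 kcal/mol too high.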